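The bonds to be made and those that change their order carry their atom labels in the reaction as drawn: `C=CC[N+:1](=[CH2:7])[O-:2].C[C:6]#[C:5]C=O>>C=CC[N:1]1[CH2:7][C:5](C=O)=[C:6](C)[O:2]1`. The step drawn here, read from left to right, is a 1,3-dipolar cycloaddition of a nitrone to an alkyne. Two bonds form, C7-C5 and O2-C6, and every atom of both molecules stands in the product. The nitrone `C=CC[N+:1](=[CH2:7])[O-:2]` presents a three-atom unit of C7, N1 and O2. N1 carries a formal positive charge, is double-bonded to the methylene carbon C7 and single-bonded to O2, and O2 carries a formal negative charge. The third substituent on N1 is an allyl group, whose terminal alkene lies outside the labelled atoms and is drawn the same on both sides. The alkyne `C[C:6]#[C:5]C=O` has its triple bond between C5 and C6. C5 bears the aldehyde group and C6 bears the methyl group, so the two ends of the triple bond are different. The pairing as drawn joins the methylene end of the nitrone, C7, to the aldehyde-bearing C5, and the oxygen end, O2, to the methyl-bearing C6. C7-N1 drops to a single bond, and C5-C6 drops from a triple to a double bond. New in the product `C=CC[N:1]1[CH2:7][C:5](C=O)=[C:6](C)[O:2]1` is a ring of five atoms, closed through the two new bonds, with a double bond between C5 and C6 and no formal charge on N1 or O2; C7 is now a ring methylene, and N1 bears the allyl group as a neutral ring nitrogen. Barriers from the complex of the two partners, in electronic energy, in the gas phase, on geometries optimised at B3LYP-D3(BJ)/def2-SVP. From the separated molecules this step's barrier at B3LYP-D3(BJ)/def2-SVP reads 1.6 kcal/mol; they first bind to a complex 10.7 kcal/mol below them, and from that complex the barriers here are counted. The depth of the complex is no sharp number here: in a double-zeta basis close partners borrow each other's basis functions, and that lowers both the complex and the transition state by a few kcal/mol against the separated molecules. At B3LYP-D3(BJ)/def2-SVP this step's barrier is 12.3 kcal/mol, at ωB97M-V/def2-TZVP 14.4 kcal/mol: a move by +2.1 kcal/mol. That move has a median of +2.4 kcal/mol in its class (230 steps computed alike) and runs from +0.8 kcal/mol to +3.4 kcal/mol in eight of ten: this step lies inside that span. For a next step of this class computed alike: add the class's median to the barrier at B3LYP-D3(BJ)/def2-SVP and allow for 1.6 kcal/mol: in eight of ten or more of these steps the sum lay that near the barrier at ωB97M-V/def2-TZVP. This step's own sum, 14.7 kcal/mol, misses its barrier at ωB97M-V/def2-TZVP by 0.3 kcal/mol: within the allowance; with nothing added the two barriers lie 2.1 kcal/mol apart; this step is itself among the 230 steps counted.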